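Question: for the step `Fc1cc(F)cc([C:4]([CH:3]=[C:6]=[O:2])=[O:1])c1.C[C:10]#[CH:7]>>C[c:10]1[c:6](=[O:2])[cH:3][c:4](-c2cc(F)cc(F)c2)[o:1][cH:7]1`, at what point of its path does the saddle point lie, and where does that stand among the steps of its class?

Two bonds have to be made, O1-C7 and C6-C10, and every other bond that changes keeps its two atoms joined. The step drawn here, read from left to right, is a [4+2] cycloaddition of an alpha-oxoketene with an alkyne to a 4H-pyran-4-one.

The alpha-oxoketene `[O:2]=[C:6]=[CH:3][C:4](=[O:1])c1cc(F)cc(F)c1` is an open chain of reacting atoms: O1 is doubly bonded to C4, C4 is singly bonded to C3, and C3 is doubly bonded to C6. C6 also carries O2 by a double bond, and these two atoms close the ketene end of the chain. The alkyne `[CH:7]#[C:10]C` offers the other two reacting atoms, C7 and C10, joined by a triple bond.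

Now the groups on these atoms. C4 bears a phenyl ring with two fluorine atoms, each meta to the ring carbon joined to C4. C3 bears one hydrogen and has C4 and C6 as its neighbours. C6 bears no hydrogen. C7 is the terminal alkyne carbon and bears one hydrogen, and C10 bears a methyl group.

The oxygen end of the chain takes the hydrogen-bearing end of the alkyne: O1 bonds to C7. The ketene carbon C6 bonds to the methyl-bearing carbon C10.

The product `C[c:10]1[cH:7][o:1][c:4](-c2cc(F)cc(F)c2)[cH:3][c:6]1=[O:2]` has a six-membered ring that holds one oxygen atom. Going round it, one passes O1, C4, C3, C6, C10 and C7 and returns to O1. In this ring C4-C3 rises to a double bond. O1-C4 drops to a single bond, and so does C3-C6. C7-C10, a triple bond in the alkyne, stands as a double bond in the product. O2-C6 is drawn as a double bond on both sides, with O2 outside the ring on C6. The fluorinated phenyl ring stays on C4, between O1 and C3 of the new ring, and the methyl group stays on C10, between C6 and C7. All of this belongs to the same step, and its path is followed from the saddle point to both ends.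

At B3LYP-D3(BJ)/def2-SVP in the gas phase: electronic energies, counted from the complex of the two partners; a bond's progress is the share made of its change in Wiberg bond order between the path's two ends. The barrier comes to 20.9 kcal/mol, the reaction energy to -57.7 kcal/mol. The saddle point in numbers: O1-C7 2.19 Å (bond order 0.19) and C6-C10 2.09 Å (bond order 0.33). There the two forming bonds have come 24% of their way on the mean; in its class, 102 steps computed alike, the median is 24% and eight of ten lie between 15% and 27%: this step lies inside that span. Of these steps the half with a reaction energy of -58.8 kcal/mol or under has its saddle points at a median of 21%, the other half at 26%: in this class the bonds have come less far at the saddle points of the more downhill steps; this step is of the less downhill half. Beside two other classes computed alike, from the most downhill on, each with its median reaction energy and the median of how far the bonds have come at its saddle points: this step's class, 102 steps: -58.8 kcal/mol, 24%; an electrocyclic ring opening of a cyclobutene, 210 steps: -9.5 kcal/mol, 45%; a loss of dihydrogen from a five-membered ring (a 1,4-elimination across the ring), 159 steps: +9.0 kcal/mol, 47%. Of every 100 steps of this step's class 0 have the bond in O1-C7's place further along at the saddle point, 81 the one in C6-C10's place, and in 19 the two are level or no call can be made; in this step C6-C10 is the further along. Eight of ten or more of the steps of this step's class keep within 9 points of its median; allow for as much on a next step of the class; less far the more downhill that next step is.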